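Question: how does `C/C=C(\O)CC(N)=O` close to `CC1OC2(N)CC12O`, how high is the barrier, and how does the transition state look? The labelled reaction is `C/[CH:5]=[C:7](\O)C[C:1](N)=[O:3]>>C[CH:5]1[O:3][C:1]2(N)C[C:7]21O`.

On seeing the structures, the forecaster thought of a four-centre addition of one double bond across another. The drawn structures show what has to happen. C5 and C7 are the two carbons of the enol double bond, with the hydroxyl group on C7 and a methyl group on C5. C1 and O3 are the carbon and the oxygen of the amide carbonyl, with the amino group on C1. A single methylene group joins C7 to C1. C1-C7 forms and C5-O3 forms. C7-C5 drops to a single bond, and C1-O3 drops to a single bond as well. In the product, C5, O3, C1 and C7 make a ring of four atoms, and C1, C7 and the methylene carbon make a ring of three atoms, so the two rings share one edge.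

The forecaster reasoned that such a small fused cage would cost much energy to build. It reasoned that the step should therefore run against the energy, and that the saddle point should lie close to the product side. The forecaster argued that the ends that have to meet would be badly paired in polarity, so that no charge-separated route should ease the climb. In the forecaster's view the amino group would dull the carbonyl carbon toward attack. The forecaster pictured all three reacting carbons having to pyramidalise at once while the oxygen swings over to C5, and it expected the barrier to stand above what ring-closing additions commonly need. On the geometry, the forecaster assumed that the methylene link would already keep C1 and C7 near each other. It therefore expected the carbon-carbon bond to be the somewhat more advanced of the two, and it expected the carbon-oxygen bond to be the somewhat longer one.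

Now to the computed path. The reacting atoms form a ring of four atoms at the saddle point, which carries a single imaginary frequency of 222i cm-1. The carbon-carbon contact comes out as C1-C7 measuring 2.17 Å at the transition state, against C1-C7 measuring 1.52 Å at the product end of the path. The blind forecast of 2.00 Å for C1-C7 at the transition state came out 0.17 Å too short. The optimised saddle point has C5-O3 measuring 1.54 Å, to be set beside C5-O3 measuring 1.46 Å at the product end of the path. For the oxygen end, the blind forecast of 2.05 Å for C5-O3 at the transition state came out 0.51 Å too long.

How far have the bonds come? A word on the measures: the bond orders are of Wiberg's kind, in the IAO basis and the charges are IAO charges, at B3LYP-D3(BJ)/def2-SVP. By these measures, C1-C7 stands at 38% of its change in bond order at the transition state, and C5-O3 stands at 85% of its change in bond order. The comparison is direct: the bond order of C1-C7 at the transition state, 0.34, is smaller than that of C5-O3, 0.78. The blind forecast that the carbon-carbon bond would be the more advanced, and the carbon-oxygen bond the longer, does not hold. The other two sides of the ring appear as C7-C5 with a bond order of 1.02 at the transition state and C1-O3 with a bond order of 1.14. Across the pair of new bonds, on average the two forming bonds stand at 61% of their change in bond order. As to where the saddle point lies along the way, the blind forecast that the transition state would be late holds: the saddle point is late.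

The atoms of the former enol double bond are worth a look. C7 goes from a charge of 0.19 e on C7 at the reactant end of the path to a charge of -0.10 e on C7 at the transition state. C5 goes from a charge of -0.20 e on C5 at the reactant end of the path to a charge of 0.07 e on C5 at the transition state.

What remains is the energy. The convention is this: energies are given in electronic energy at ωB97M-V/def2-TZVP//B3LYP-D3(BJ)/def2-SVP in the gas phase, unless something else is named, and a barrier is counted from the minimum at the reactant end of the path. The closure to the bicyclic product comes with a 46.4 kcal/mol reaction energy in electronic energy between the minima at the two ends of the path at ωB97M-V/def2-TZVP//B3LYP-D3(BJ)/def2-SVP in the gas phase. The climb to the saddle point is a barrier in electronic energy above the minimum at the reactant end of the path at ωB97M-V/def2-TZVP//B3LYP-D3(BJ)/def2-SVP in the gas phase that comes to 77.7 kcal/mol. The blind forecast of 55.0 kcal/mol for the barrier in electronic energy above the minimum at the reactant end of the path at ωB97M-V/def2-TZVP//B3LYP-D3(BJ)/def2-SVP in the gas phase came out 22.7 kcal/mol too low.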